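The bonds to be made and broken are named by the atom labels of the reaction `CCOC(=O)[C:6]#[N+:4][S-:7].CC(C)(C)[C:3]#[CH:1]>>CCOC(=O)[c:6]1[n:4][s:7][c:3](C(C)(C)C)[cH:1]1`. As drawn, from left to right, this step is a 1,3-dipolar cycloaddition of a nitrile sulfide to an alkyne. Two bonds form, C6-C1 and S7-C3, and each joins one molecule to the other. No bond breaks outright: C6-N4 and C1-C3 are drawn as triple bonds on the left and as ring bonds on the right, with the same atoms still joined. The nitrile sulfide `CCOC(=O)[C:6]#[N+:4][S-:7]` is an open chain of C6, N4 and S7. C6 carries the ethyl ester group through its carbonyl carbon and is triply bonded to N4. N4 has a formal positive charge. S7 stands at the end of the chain, with a formal negative charge and N4 as its one neighbour. The alkyne `CC(C)(C)[C:3]#[CH:1]` has its triple bond C1-C3 at the end of the carbon chain: C1 bears a hydrogen, and C3 bears a tert-butyl group, attached through a quaternary carbon with three methyl groups. The pairing as drawn is specific: the ester-bearing C6 bonds to the hydrogen-bearing C1, and the terminal S7 bonds to C3. The opposite pairing, C6 with C3 and S7 with C1, is a different product and is absent from this reaction. The product `CCOC(=O)[c:6]1[cH:1][c:3](C(C)(C)C)[s:7][n:4]1` is an isothiazole, a neutral five-membered ring of S7, N4, C6, C1 and C3, closed by the two new bonds, and the formal charges of the nitrile sulfide are gone. The ester group stays on C6, the hydrogen on C1 and the tert-butyl group on C3, which now also bears S7. Geometries from B3LYP-D3(BJ)/def2-SVP; on them electronic energies in the gas phase, barriers from the separated molecules. This step's barrier is 10.1 kcal/mol at B3LYP/def2-SVP and 2.5 kcal/mol at B3LYP-D3(BJ)/def2-SVP: it moves by -7.6 kcal/mol. Its class, 298 steps computed alike, has a median of -8.1 kcal/mol for that change, with eight of ten from -10.0 kcal/mol to -6.1 kcal/mol: this step lies inside that span. For a next step of this class computed alike: add the class's median to the barrier at B3LYP/def2-SVP and allow for 2.0 kcal/mol: so near the sum came to the barrier at B3LYP-D3(BJ)/def2-SVP in eight of ten or more of these steps. For this step too the sum came within the allowance: 2.0 kcal/mol, 0.5 kcal/mol from its barrier at B3LYP-D3(BJ)/def2-SVP.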